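`O=[C:2]=[CH:4]F.C1[CH:9]=[CH:6]1>>O=[C:2]1[C@H:4](F)[C@H:6]2C[C@@H:9]12`

`O=[C:2]=[CH:4]Cl.C1[CH:9]=[CH:6]1>>O=[C:2]1[C@@H:4](Cl)[C@@H:6]2C[C@H:9]12`

The two reactions shown share their class: either one, taken from left to right as drawn, is a [2+2] cycloaddition of a ketene with an alkene to a cyclobutanone.

One group is changed between the two: the fluoro member has a fluorine atom on C4, the chloro member a chlorine atom there. On the left-hand side of each stand two molecules: the ketene, in which C2 is double-bonded to oxygen and to C4, and cyclopropene, a three-membered ring of C6, C9 and a methylene carbon, with a double bond between C9 and C6. The right-hand side of each is one bicyclic molecule: a four-membered ring of C2, C4, C6 and C9, with the ketone at C2, fused to the three-membered ring through C9-C6. Two bonds form, C4-C6 and C2-C9. C4-C2 drops to a single bond, and C9-C6 drops to a single bond. On both sides the halogen sits directly on C4, itself an atom whose bonds change.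

Which member has the lower, that is the more negative, reaction energy is said only for differences above 1.0 kcal/mol; the same structures, optimised at B3LYP-D3(BJ)/def2-SVP, are used for both kinds of energy, and the harmonic frequencies come from that level; the four reaction energies are computed at B3LYP-D3(BJ)/def2-SVP for the gas phase; right-hand side less left-hand side, taken between the separate, relaxed molecules of the two sides: that is either member's reaction energy; each free energy is that of ideal gases at 1 atm and 298.15 K; both reactions join two molecules into one; the entropy lost with the free motion of two molecules enters only the free energy, with a plus sign.

In electronic energy the fluoro member shows a reaction energy of -66.5 kcal/mol, the chloro member one of -60.0 kcal/mol; the two differ by 6.5 kcal/mol, with the fluoro member the lower.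

In free energy the reaction energy of the fluoro member is -49.0 kcal/mol and that of the chloro member -42.5 kcal/mol: the fluoro member is lower in reaction energy by 6.5 kcal/mol.

The difference, the chloro member's reaction energy less the fluoro member's, is itself a reaction energy: that of a formal exchange, the chloro member's reaction run forwards and the fluoro member's run backwards.

On going from electronic energy to free energy the reaction energy of the fluoro member shifts by +17.5 kcal/mol, the one of the chloro member by +17.5 kcal/mol: the difference stays at +6.5 kcal/mol, the same to the tenth.

Within the class (40 counted pairs from 53 reactions), 0.4 kcal/mol is the median size of a difference's change, 17.0 kcal/mol that of a reaction energy's shift; in eight pairs out of ten the change is 0.6 kcal/mol or less; of 36 pairs with a lower member in electronic energy, that member is still the lower in free energy in 35, the other one in none, and the call is too close in 1; the pairs counted for the class include this pair.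

On a further pair from this class, the difference in free energy can be put equal to the one in electronic energy, a rule that is off by 0.6 kcal/mol or less eight times out of ten; the lower member stays the lower in 35 of 36 pairs that can be ranked; for a single reaction energy the median shift is 17.0 kcal/mol: at least twice a difference's 0.4 kcal/mol; what is measured is the change of the kind of energy, not the error of the harmonic treatment.

In this pair the difference is the same to the tenth at both settings, within the rule's 0.6 kcal/mol; the ranking is the same both times: the fluoro member lies lower in electronic energy and in free energy.

How often such an estimate holds was counted on some computed cases of the class; for further cases it may hold less often.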